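How far has the new bond come when this open chain reaches its transition state? I start from the drawing: `CC(C)C[C:4]#[N+:7][N-:5][C:8](C)=[O:3]>>CC(C)C[c:4]1[o:3][c:8](C)[n:5][n:7]1`.

As drawn, from left to right, this step is a ring closure of an N-acyl nitrile imine to a 1,3,4-oxadiazole.

I read the reactant atom by atom. C4 carries an isobutyl group and is triple-bonded to N7. N7 bears a formal plus charge. N5 bears a formal minus charge and links N7 to C8. C8 carries a methyl group and is double-bonded to O3. So the chain has a carbonyl oxygen at one end and a carbon with an isobutyl group at the other.

Now the product. It has a five-membered ring. Going round it, I meet C4, O3, C8, N5 and N7. One bond forms as drawn: C4-O3. Nothing breaks as drawn. C8-O3 drops to a single bond. N5-C8 rises to a double bond. C4-N7 is drawn triple in the reactant and becomes a ring bond in the product.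

That leaves me three questions. How close are C4 and O3 at the transition state? How much have the other bonds changed there? Does charge shift between the two atoms that join?

I take distance to begin with. The optimised structure has a C4-O3 distance of 2.33 Å at the transition state. The ring then closes with a C4-O3 distance of 1.37 Å at the product end of the path.

Next I need the bonding itself. Bond orders are Wiberg bond orders in the IAO basis and charges are IAO charges, at B3LYP-D3(BJ)/def2-SVP. The new link shows a bond order of 0.21 for C4-O3 at the transition state. That gives me the answer to my opening question: C4-O3 has covered 15% of the way to its product bond order. I turn to the three neighbouring bonds and find a bond order of 1.25 for N5-C8, a bond order of 2.28 for C4-N7 and a bond order of 1.61 for C8-O3.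

Now the charges. Does O3 part with charge as it approaches? Does C4 become clearly positive? I start with O3 with a charge of -0.50 e at the reactant end of the path and C4 with a charge of 0.10 e. I then find O3 with a charge of -0.48 e at the transition state and C4 with a charge of 0.18 e.

Where does this saddle point lie between the two ends? The transition state is early. Is there any pause on the way to the ring? Along the path the bonds change in one stage.

Only now do I ask about energy. Barriers are counted from the minimum at the reactant end of the path; unless something else is named they are given in electronic energy, in the gas phase, at PBE0-D3(BJ)/def2-TZVP//B3LYP-D3(BJ)/def2-SVP. How high is the climb? The calculation gives a barrier of 6.4 kcal/mol in electronic energy above the minimum at the reactant end of the path at PBE0-D3(BJ)/def2-TZVP//B3LYP-D3(BJ)/def2-SVP in the gas phase. Where does the step end? It ends with a reaction energy in electronic energy between the minima at the two ends of the path at PBE0-D3(BJ)/def2-TZVP//B3LYP-D3(BJ)/def2-SVP in the gas phase that comes to -35.7 kcal/mol.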